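Notes to self on this fork. Start with what sits where. In the nitrile sulfide `Clc1ccc([C:8]#[N+:5][S-:2])cc1` the chlorophenyl group hangs on C8, N5 comes next with a formal positive charge, and S2 stands bare at the far end with a formal negative charge. In the alkyne `CC[C:6]#[CH:4]` the ethyl group stands on C6, and C4 carries a single hydrogen. C8 and S2 are the two ends that must bond, and C6 and C4 are the two carbons on offer.

That leaves two ways to pair them up. The substituted carbon at sulfur path is `Clc1ccc([C:8]#[N+:5][S-:2])cc1.CC[C:6]#[CH:4]>>CC[c:6]1[s:2][n:5][c:8](-c2ccc(Cl)cc2)[cH:4]1`: C8-C4 forms and S2-C6 forms, giving `CC[c:6]1[cH:4][c:8](-c2ccc(Cl)cc2)[n:5][s:2]1`. There the ethyl group stands on the ring carbon bonded to sulfur, and C4 with its hydrogen is bonded to both C6 and C8. The substituted carbon at carbon path is `Clc1ccc([C:8]#[N+:5][S-:2])cc1.CC[C:6]#[CH:4]>>CC[c:6]1[c:8](-c2ccc(Cl)cc2)[n:5][s:2][cH:4]1`: C8-C6 forms and S2-C4 forms, giving `CC[c:6]1[cH:4][s:2][n:5][c:8]1-c1ccc(Cl)cc1`. There the ethyl and chlorophenyl groups stand on neighbouring ring atoms, and C4 is bonded to sulfur. Each product is a five-membered isothiazole ring.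

The forecaster reasoned that S2 would be the nucleophilic end of the molecule and that C8 would be its electrophilic end. The forecaster argued that the ethyl group would push electron density toward C4. C4 should then be the donor end of the alkyne, with C6 as the acceptor end. The forecaster expected that S2 would seek C6 and that C4 would bond to C8. The forecaster reasoned that the rival pairing would put the ethyl and chlorophenyl groups side by side on the forming ring. Those two groups should get in each other's way in the transition structure. The forecaster expected that the substituted carbon at sulfur path would have the lower barrier. The forecaster judged that the gap would be clear but short of enormous.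

Energies enter here: unless something else is named, an energy here is an electronic energy at ωB97M-V/def2-TZVP on geometries from B3LYP-D3(BJ)/def2-SVP in the gas phase, and a barrier is counted from the separated molecules. The blind forecast that the substituted carbon at sulfur path would have the lower barrier holds: the barrier in electronic energy above the separated molecules at ωB97M-V/def2-TZVP//B3LYP-D3(BJ)/def2-SVP in the gas phase on the substituted carbon at sulfur path, 11.2 kcal/mol, is lower than that on the substituted carbon at carbon path, 12.4 kcal/mol. For the size of the separation, the blind forecast of 2.5 kcal/mol for the gap by which the substituted carbon at sulfur path would lie below the other, both barriers taken in electronic energy above the separated molecules at ωB97M-V/def2-TZVP//B3LYP-D3(BJ)/def2-SVP in the gas phase, came out 1.3 kcal/mol too large, which counts as a hit.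

Next, what the two saddle points look like. Bond orders are Wiberg bond orders in the IAO basis, at B3LYP-D3(BJ)/def2-SVP. C8-N5 and C4-C6 go down in bond order on both paths, and the forming bonds are the ones to follow here.

Taking the sulfur-bound ethyl carbon case, the optimised structure has lengths of 2.26 Å for C8-C4 and 2.82 Å for S2-C6 at the transition state of the substituted carbon at sulfur path. C8-C4 has covered 20% of the way to its product bond order, and S2-C6 has covered 17% of the way to its product bond order.

Now the other pairing, where the calculation finds lengths of 2.32 Å for C8-C6 and 2.67 Å for S2-C4 at the transition state of the substituted carbon at carbon path. C8-C6 has covered 19% of the way to its product bond order, and S2-C4 has covered 21% of the way to its product bond order. S2-C4 and C8-C6 are about equally far along at the transition state of the substituted carbon at carbon path. For the position of the saddle points on their paths, the transition state is early in both paths.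

Back to the energies of those two structures: the barrier in electronic energy above the separated molecules at ωB97M-V/def2-TZVP//B3LYP-D3(BJ)/def2-SVP in the gas phase of the substituted carbon at carbon path lies 1.2 kcal/mol above that of the substituted carbon at sulfur path. The substituted carbon at sulfur path is favoured over the substituted carbon at carbon path, of the paths computed.

The two isothiazoles come next, as end points of the reaction: the reaction energy in electronic energy between the separate, relaxed molecules of the two sides at ωB97M-V/def2-TZVP//B3LYP-D3(BJ)/def2-SVP in the gas phase on the substituted carbon at carbon path, -84.7 kcal/mol, is higher than that on the substituted carbon at sulfur path, -86.7 kcal/mol. One final look goes to the pair of barriers from the method behind the geometries: the barrier in electronic energy above the separated molecules at B3LYP-D3(BJ)/def2-SVP in the gas phase on the substituted carbon at carbon path, 8.9 kcal/mol, is higher than that on the substituted carbon at sulfur path, 7.2 kcal/mol.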